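Two carbon-carbon bonds change hands in `CS[CH:7]=[C:9]=O.C1C[CH:2]=[CH:4]O1>>CS[C@@H:7]1[C:9](=O)[C@@H:2]2CCO[C@H:4]12`. As drawn, a ketene bearing a methylthio group meets the ring double bond of a five-membered cyclic enol ether, and a four-membered ketone ring results, fused to the oxygen ring. The bonds that form are C7-C4 and C9-C2; no bond breaks. In the calculation, at the reactant end of the path the two partners lie side by side in one complex.

Atom by atom, the IAO charge, at B3LYP-D3(BJ)/def2-SVP, in e at the reactant end of the path, then at the transition state, then at the product end: C7 -0.48, -0.45, -0.29; C9 0.44, 0.31, 0.37; C2 -0.25, -0.20, -0.19; C4 0.06, 0.15, 0.08. C9 is the central carbon of the ketene, doubly bonded as drawn both to its oxygen and to the carbon that carries the sulfur. According to the computed charges, the largest shift toward negative charge among the labelled atoms on the way to the transition state is C9's: 0.13 e.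

The Wiberg bond orders (IAO basis, at B3LYP-D3(BJ)/def2-SVP) of the bonds that change, again at the reactant end of the path, the transition state and the product end: C7-C4 0.00, 0.07, 0.93; C9-C2 0.01, 0.45, 0.92; C7-C9 1.68, 1.53, 0.94; C2-C4 1.80, 1.37, 0.96. C2 is the alkene carbon of the enol ether next to a ring methylene group, while C4 is the alkene carbon attached to the ring oxygen, and C7 is the ketene carbon bonded to sulfur. By these orders, among the bonds that form or break the one furthest along at the transition state is C9-C2, which forms, at 48% of its change in bond order; the one least far along is C7-C4, which forms, at 7%. The synchronicity at the transition state is 0.27: it is counted only over the bonds that form or break (C7-C4 and C9-C2), not over those that only change their order, and 1 would mean that all of them have gone through the same share of their change in bond order. C9-C2 makes up 97% of the stretching of the two forming bonds in the transition state's imaginary mode (320i cm-1): the largest share. At the carbonyl carbon C9 two of the changing bonds end, one to the enol ether and one within the ketene. Added up over the changing bonds that end at one atom, the Wiberg orders at the reactant end of the path, at the transition state and at the product end come to: C9 (C9-C2 and C7-C9): 1.69, 1.98, 1.86, highest at the transition state. For the cycloaddition of the ketene to the enol ether double bond the calculation gives a barrier in electronic energy above the separated molecules at ωB97M-V/def2-TZVP//B3LYP-D3(BJ)/def2-SVP in the gas phase that comes to 10.6 kcal/mol.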